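For the step `[H]/[N:6]=[C:8](\C)[CH2:2][C:4](N)=O>>C[C:8]([NH:6][C:4](N)=O)=[CH2:2]`, how high is the barrier, how long are the two bonds at C4 at the transition state, and where does that transition state stand on the path?

On seeing the two structures, the forecaster thought of an internal migration: the carbonyl carbon C4 would leave the saturated carbon C2 and attach to the imine nitrogen N6. The forecaster reasoned that the double bond of the imine would relocate between C2 and C8.

The drawings give the atoms for this. In the reactant C2 is a methylene carbon between C8 and C4, and C8 carries a methyl group and a double bond to N6, which bears one hydrogen. In the product N6 stands between C8 and C4 and keeps its hydrogen, while C8 carries the methyl group and a double bond to C2. C4 keeps its oxygen and its amide nitrogen on both sides. One bond forms, C4-N6, and one breaks, C2-C4. C2-C8 rises to a double bond and C8-N6 drops to a single bond.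

The forecaster pictured the migration passing through a four-membered cycle of C2, C8, N6 and C4. The lone pair on N6 should begin to attack the electrophilic carbon C4 as C2-C4 stretches. The carbonyl oxygen could absorb charge for a while, and that should help compared with a purely hydrocarbon shift. The forecaster judged that the demanding four-centre geometry would weigh against this help. It reasoned that the cleavage of a full carbon-carbon bond would add to the barrier, with no solvent or catalyst to assist.

The forecaster expected the forming C4-N6 bond to be a little shorter than the breaking C2-C4 bond, since nitrogen would form the shorter bond and the attack would have come about as far as the cleavage. The forecaster concluded that both partial bonds would stand at comparable completion and that the transition state would be central.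

The first quantity to settle is the height of the barrier. Unless something else is named, an energy here is an electronic energy at ωB97M-V/def2-TZVP on geometries from B3LYP-D3(BJ)/def2-SVP in the gas phase, and a barrier is counted from the minimum at the reactant end of the path. In the calculation, the barrier in electronic energy above the minimum at the reactant end of the path in the gas phase, always with the saddle point and the minima on both sides as optimised at B3LYP-D3(BJ)/def2-SVP, comes to 62.0 kcal/mol at B3LYP-D3(BJ)/def2-SVP, 61.9 kcal/mol at M06-2X/def2-TZVP and 61.5 kcal/mol at ωB97M-V/def2-TZVP. The blind forecast of 42.0 kcal/mol for the barrier in electronic energy above the minimum at the reactant end of the path at ωB97M-V/def2-TZVP//B3LYP-D3(BJ)/def2-SVP in the gas phase came out 19.5 kcal/mol too low. The overall step carries a reaction energy in electronic energy between the minima at the two ends of the path at ωB97M-V/def2-TZVP//B3LYP-D3(BJ)/def2-SVP in the gas phase that comes to 0.2 kcal/mol.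

Next come the lengths, and the bond between the two carbons is the one to take up now. The optimised structures have C2-C4 at 1.54 Å at the reactant end of the path and C2-C4 at 1.97 Å at the transition state. The forecast of 2.05 Å for C2-C4 came out 0.08 Å too long, which counts as a hit. The other bond in play has C4-N6 at 1.40 Å at the product end of the path and C4-N6 at 1.63 Å at the transition state. The forecast of 1.95 Å for C4-N6 came out 0.32 Å too long.

The last question is the character of the saddle point, and for that the electrons have to be counted. Charges are IAO charges and bond orders are Wiberg bond orders in the IAO basis, at B3LYP-D3(BJ)/def2-SVP. The two bonds at C4 carry a bond order of 0.67 for C4-N6 at the transition state and a bond order of 0.52 for C2-C4. The two bonds at C8 carry a bond order of 1.15 for C2-C8 and a bond order of 1.65 for C8-N6.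

Three atoms of the ring can now be read one at a time. On C2 the calculation has a charge of -0.32 e on C2 at the reactant end of the path and a charge of -0.48 e on C2 at the transition state. On C4 it has a charge of 0.44 e on C4 at the reactant end of the path and a charge of 0.48 e on C4 at the transition state. On N6 it has a charge of -0.44 e on N6 at the reactant end of the path and a charge of -0.26 e on N6 at the transition state.

How far have the two bonds at C4 moved? C4-N6 has made 62% of its change in bond order, and C2-C4 has made 46% of its change in bond order. C4-N6 is further along than C2-C4 at the transition state. On average the two forming and breaking bonds stand at 54% of their change in bond order at the transition state. And what of the path as a whole? The path runs in one stage. As to the position of the saddle point, the blind forecast that the transition state would be central holds: the saddle point is central.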